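Stand with me at the reactant end of the path, where every bond is still as drawn, and read the reaction: `CO[C:9]1=[C:4](C(C)C)[C@H:1]2CC[C@@H:7]1[C:6]2=[O:8]>>CO[C:9]1=[CH:7]CC[CH:1]=[C:4]1C(C)C.[C-:6]#[O+:8]`. Take the left side slowly. The ketone has a six-membered carbon ring with a carbonyl bridge across it. C6 is the bridging carbon: it holds O8 and is joined to C1 and to C7. From C1 you can walk round the ring through C4 and C9 to C7, or go the other way through two methylene groups. C4 and C9 share the one double bond of the ring; C4 carries the isopropyl group, C9 the methoxy group. On the right side you find the diene `COC1=CCCC=C1C(C)C` and carbon monoxide, `[C-]#[O+]`.

As drawn, from left to right, this step is a cheletropic loss of carbon monoxide from a cyclic ketone to a diene.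

Now read off what the drawing demands of you. C1-C6 breaks and C7-C6 breaks, and C6 departs with O8 attached; C6-O8 is drawn double on one side and triple on the other. Inside the ring, C1-C4 rises to a double bond, C9-C7 rises to a double bond, and C4-C9 drops to a single bond. You start with one molecule on the left and finish with two on the right. Keep C4 and C9 in view as well: they lie between C1 and C7 on the side of the ring that holds the double bond.

To follow the path you need two conventions. For the energies, unless something else is named, barriers are counted from the minimum at the reactant end of the path and given in electronic energy, in the gas phase, at B3LYP-D3(BJ)/def2-SVP. For the bonds, by bond order is meant the Wiberg bond order in the IAO basis, by charge the IAO charge.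

Fix your eye on C6 and its two neighbours, C1 and C7: at 26% of the stretch of the path in which the bonds change, the electronic energy at B3LYP-D3(BJ)/def2-SVP in the gas phase is 26.5 kcal/mol above the minimum at the reactant end of the path, with C1-C6 at 1.80 Å (bond order 0.72), C7-C6 at 1.91 Å (0.64).

Where does the transition state lie? The transition state is reached at 46% of the stretch of the path in which the bonds change. How high is it? You get a 33.7 kcal/mol barrier at B3LYP-D3(BJ)/def2-SVP in the gas phase, in electronic energy, above the minimum at the reactant end of the path. Right beside it stands a 37.5 kcal/mol barrier at ωB97M-V/def2-TZVP//B3LYP-D3(BJ)/def2-SVP in the gas phase, in electronic energy, above the minimum at the reactant end of the path. How far have C1-C6 and C7-C6 come at that saddle point? The two breaking bonds have made 55% of their change in bond order at the transition state, on average: by that measure (under 40% early, over 60% late) it is central; where it lies on the way, in per cent of the stretch, is another measure. The path has a single stage.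

Now go back to C6, and to what still ties it to C1 and C7: at 97% of the stretch of the path in which the bonds change, the electronic energy at B3LYP-D3(BJ)/def2-SVP in the gas phase is 16.4 kcal/mol above the minimum at the reactant end of the path, with C1-C6 at 2.61 Å (bond order 0.06), C7-C6 at 2.65 Å (0.06). At 97% of that stretch the path is not yet at its end: the energy there lies 11.7 kcal/mol above the minimum at the product end of the path. The calculation finds a 4.7 kcal/mol reaction energy at B3LYP-D3(BJ)/def2-SVP in the gas phase, in electronic energy, between the minima at the two ends of the path.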